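`Fc1c[n:2][c:8]([N:9]=[N+:5]=[N-:6])s1>>Fc1c[n:2]2[n:6][n:5][n:9][c:8]2s1`

`CC(C)(C)c1c[n:2][c:8]([N:9]=[N+:5]=[N-:6])s1>>CC(C)(C)c1c[n:2]2[c:8](s1)[n:9][n:5][n:6]2`

One class holds both reactions shown: taken from left to right as drawn, either one is an azide-tetrazole ring closure.

Same core in both members: a five-membered ring of sulfur, N2, C8 and two further carbons, with the chain N9, N5, N6 hanging off C8. On the left-hand side of each reaction stands that open azide, drawn with a positive charge on N5 and a negative charge on N6. The right-hand side is again one molecule, now with two fused five-membered rings: the old ring and a new one of N2, N6, N5, N9 and C8, sharing the C8-N2 bond. For both members, the new bond is N2-N6, and it closes the new ring. No drawn bond is gone, and the right-hand side carries no formal charges. The one changed group sits on the ring carbon bonded to sulfur: a fluorine atom in the fluoro member, a tert-butyl group in the tert-butyl member. That carbon's other ring neighbour is the carbon bearing hydrogen, which is bonded to N2. The group therefore stands further off on both sides, on neither N2 nor C8 and next to neither, with one ring atom between its carbon and each of them.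

The same structures, those optimised at B3LYP-D3(BJ)/def2-SVP, are used at both levels; reaction energies are ranked with their signs, the more negative being the lower, and not ranked at 1.0 kcal/mol or less apart; what is compared throughout is the electronic reaction energy in the gas phase; one definition serves both members: right-hand side less left-hand side, taken between the reactant and the product, each at its lowest located minimum.

The fluoro member's reaction energy at B3LYP-D3(BJ)/def2-SVP amounts to 6.6 kcal/mol, the tert-butyl member's to 4.8 kcal/mol: the tert-butyl member is lower in reaction energy by 1.8 kcal/mol.

The reaction energies at B3LYP-D3(BJ)/def2-TZVP are 6.3 kcal/mol (the fluoro member) and 4.6 kcal/mol (the tert-butyl member): the tert-butyl member is lower in reaction energy by 1.7 kcal/mol.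

On paper, the tert-butyl member's reaction forwards and the fluoro member's backwards add up to an exchange, whose energy is the tert-butyl member's reaction energy less the fluoro member's.

The shifts from B3LYP-D3(BJ)/def2-SVP to B3LYP-D3(BJ)/def2-TZVP are -0.3 kcal/mol (the fluoro member) and -0.2 kcal/mol (the tert-butyl member); the difference between the two changes by 0.1 kcal/mol, from -1.8 kcal/mol to -1.7 kcal/mol.

Within the class (447 counted pairs from 391 reactions), by size, reaction energies shift by 0.1 kcal/mol in the median and differences change by 0.1 kcal/mol; eight in ten differences change by no more than 0.3 kcal/mol; of 162 pairs with a lower member at B3LYP-D3(BJ)/def2-SVP, that member is still the lower at B3LYP-D3(BJ)/def2-TZVP in 153, the other one in none, and the call is too close in 9; this pair was itself counted for the class.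

Given a further pair from this class, the difference at B3LYP-D3(BJ)/def2-SVP is kept as the estimate at B3LYP-D3(BJ)/def2-TZVP, with 0.3 kcal/mol either way covering eight cases out of ten; of the 162 ranked pairs the ranking survives in 153; single reaction energies are shifted no more than differences in this class: 0.1 kcal/mol against 0.1 kcal/mol in the median; the counts compare one setting with the other and give no verdict on either level.

This pair: a change of 0.1 kcal/mol in the difference, within the 0.3 kcal/mol that covers eight pairs in ten; the ranking is the same both times: the tert-butyl member lies lower at B3LYP-D3(BJ)/def2-SVP and at B3LYP-D3(BJ)/def2-TZVP.

How often such an estimate holds was counted on some computed cases of the class; for further cases it may hold less often.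

With the geometries unchanged, a better level, ωB97M-V/def2-TZVP, gives reaction energies of -0.6 kcal/mol for the fluoro member and -2.2 kcal/mol for the tert-butyl member. Whether the step for the tert-butyl member is uphill or downhill therefore depends on the level.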